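Let us put the step on the board, labels and all: `C1C[N+:1]([O-:4])=[CH:5]C1.FC(F)(F)OC[C:2]#[CH:3]>>FC(F)(F)OC[C:2]1=[CH:3][O:4][N:1]2CCC[C@H:5]21`. The forecaster thought of a cyclic nitrone closing onto a terminal alkyne the moment these structures went up. The step drawn here, read from left to right, is a 1,3-dipolar cycloaddition of a nitrone to an alkyne. Partner A is `[O-:4][N+:1]1=[CH:5]CCC1`, which bears N1, O4 and C5, and partner B is `[CH:3]#[C:2]COC(F)(F)F`, which bears C2 and C3.

We read the drawing slowly. Partner A is a ring of five atoms, with N1 carrying O4 and joined by its double bond to C5. N1 bears a formal plus charge and O4 a formal minus charge. Partner B ends in a triple bond: C3 is the end carbon with its hydrogen, and C2 carries a methylene group that leads through an oxygen to the trifluoromethyl group. Two bonds form, C5-C2 and O4-C3, so a new ring closes on the old one, and N1 and C5 belong to both rings in the product. C5-N1 drops to a single bond, and C2-C3 is left as a double bond where the triple bond stood.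

Now the reasoning from the structures alone. The forecaster mistook the nitrone carbon for the more nucleophilic end, which in a nitrone is the oxygen, and reasoned that this carbon would offer its lobe to an electron-poor internal alkyne carbon. It expected C5-C2 to be the more developed bond at the transition state. O4-C3 should trail it at a somewhat longer distance. The forecaster reasoned that the cost of the climb would lie in bending the linear alkyne and in the conjugation lost by the nitrone. The forecaster guessed a value for that climb, counted as free energy above the complex of the partners. The forecaster pictured the alkyne bending at the saddle point and concluded that the transition state would be central.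

We leave the reasoning there and go to the calculation. We begin with the path as a whole: along the path the bonds change in one stage. The two contacts that have to become bonds come next. The optimised structure has C5-C2 at 2.35 Å at the transition state. The forecast of 2.25 Å for C5-C2 is 0.10 Å shorter than the calculated value and counts as a hit. The finished ring then has C5-C2 at 1.51 Å at the product end of the path. For the oxygen end, the optimised geometry gives O4-C3 at 1.94 Å at the transition state. The forecast of 2.35 Å for O4-C3 is 0.41 Å longer than the calculated value. In the finished ring we find O4-C3 at 1.35 Å at the product end of the path.

Lengths are one measure, and we want a second for the same atoms. The charges are IAO charges and the bond orders are of Wiberg's kind, in the IAO basis, at B3LYP-D3(BJ)/def2-SVP. In bond order we read C5-C2 with a bond order of 0.28 at the transition state and O4-C3 with a bond order of 0.40. The bonds already present carry their own numbers, with C5-N1 with a bond order of 1.41, C2-C3 with a bond order of 2.44 and O4-N1 with a bond order of 1.20. C5-C2 stands at 29% of its change in bond order, and O4-C3 stands at 35% of its change in bond order. The forecast that C5-C2 would be the more developed bond, with O4-C3 trailing at a longer distance, does not hold. On average the two forming bonds stand at 32% of their change in bond order. The two forming bonds have a synchronicity of 0.90 at the transition state. As to where this point sits along the path, the blind forecast that the transition state would be central does not hold: the saddle point is early.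

Next we look at the frontier orbitals of the two molecules. Partner A has the HOMO of partner A at -5.8 eV at B3LYP-D3(BJ)/def2-SVP and the LUMO of partner A at -0.4 eV at B3LYP-D3(BJ)/def2-SVP. Partner B has the HOMO of partner B at -8.0 eV at B3LYP-D3(BJ)/def2-SVP and the LUMO of partner B at 0.0 eV at B3LYP-D3(BJ)/def2-SVP. The gap from the HOMO of partner A to the LUMO of partner B at B3LYP-D3(BJ)/def2-SVP, 5.8 eV, is smaller than the gap from the HOMO of partner B to the LUMO of partner A at B3LYP-D3(BJ)/def2-SVP, 7.6 eV. Across the pair, partner A has given up 0.13 e of charge at the transition state, and partner B has taken up 0.13 e of charge at the transition state.

That leaves the energies. What follows is free energy (harmonic, 1 atm) at ωB97M-V/def2-TZVP on geometries from B3LYP-D3(BJ)/def2-SVP in the gas phase, with each barrier counted from the complex of the two partners, wherever nothing else is named. The reshaping of the nitrone takes 11.6 kcal/mol of electronic energy to distort partner A into its transition-state shape at B3LYP-D3(BJ)/def2-SVP in the gas phase. The alkyne calls for 14.5 kcal/mol of electronic energy to distort partner B into its transition-state shape at B3LYP-D3(BJ)/def2-SVP in the gas phase. Against these two costs stands an electronic interaction energy of -22.4 kcal/mol between the two distorted partners at the transition state at B3LYP-D3(BJ)/def2-SVP in the gas phase. The 11.6 kcal/mol of electronic energy to distort partner A, the 14.5 kcal/mol of electronic energy to distort partner B and the electronic interaction energy of -22.4 kcal/mol between them add up to the barrier of 3.7 kcal/mol in electronic energy above the separated molecules at B3LYP-D3(BJ)/def2-SVP in the gas phase. For the step as a whole the calculation has a reaction energy of -38.1 kcal/mol between the minima at the two ends of the path, in free energy (harmonic, 1 atm) at ωB97M-V/def2-TZVP//B3LYP-D3(BJ)/def2-SVP in the gas phase. We end with the climb itself, where the calculation arrives at a 21.1 kcal/mol barrier above the complex of the two partners, in free energy (harmonic, 1 atm) at ωB97M-V/def2-TZVP//B3LYP-D3(BJ)/def2-SVP in the gas phase. The blind forecast of 22.0 kcal/mol for the barrier in free energy (harmonic, 1 atm) above the complex of the two partners at ωB97M-V/def2-TZVP//B3LYP-D3(BJ)/def2-SVP in the gas phase lies 0.9 kcal/mol over the calculated value and counts as a hit.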